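`FC(F)(F)c1ccc([C@H:8]([CH3:1])[O:2][CH:7]=[O:6])cc1`

Carbon C8 of the ester carries one hydrogen, the methyl carbon C1, the oxygen O2 and a benzene ring whose para position holds a trifluoromethyl group. O2 links C8 to the formyl carbon C7, which bears one hydrogen and the carbonyl oxygen O6. The reaction as drawn is `FC(F)(F)c1ccc([C@H:8]([CH3:1])[O:2][CH:7]=[O:6])cc1>>FC(F)(F)c1ccc([CH:8]=[CH2:1])cc1.[O:2]=[CH:7][OH:6]`. The step drawn here, read from left to right, is an ester pyrolysis (syn elimination of an acid from a carboxylic or carbonic ester).

Which atoms become bonded in this step? H1 is one of the three hydrogens on C1, and the reactant has no bond between H1 and O6. H1-O6 forms in this step.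

Which bonds are lost? H1-C1 breaks, which takes H1 from the methyl carbon. C8-O2 breaks as well, which parts the benzylic carbon from the formate oxygen and splits the ester into two molecules.

Which bonds change their order? C1-C8 rises to a double bond. O2-C7 also rises to a double bond, and C7-O6 drops to a single bond.

Which atoms take part in the ring at the saddle point? The reacting atoms form a ring of six atoms there, in the sequence H1, C1, C8, O2, C7, O6. The benzene ring and its trifluoromethyl group are attached at C8, and none of their bonds stands among those that change.

What do the products bear? In the styrene `[CH2:1]=[CH:8]c1ccc(C(F)(F)F)cc1`, C1 bears two hydrogens, and C8 bears one hydrogen and the benzene ring. In formic acid `[O:2]=[CH:7][OH:6]`, O2 is the carbonyl oxygen and O6 is the hydroxyl oxygen bearing the former H1.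

Counted from the reactant at its lowest located minimum: electronic energies, gas phase, geometries from B3LYP-D3(BJ)/def2-SVP throughout. At M06-2X/def2-TZVP this step's barrier is 53.1 kcal/mol, at ωB97M-V/def2-TZVP 50.4 kcal/mol: a move by -2.7 kcal/mol. That move has a median of -2.5 kcal/mol in its class (151 steps computed alike) and runs from -2.8 kcal/mol to -1.5 kcal/mol in eight of ten: this step lies inside that span. What to allow for on a next step of this class computed alike: 1.0 kcal/mol around the barrier at M06-2X/def2-TZVP with the class's median added, as in eight of ten or more of these steps. For this step too the sum came within the allowance: 50.6 kcal/mol, 0.2 kcal/mol from its barrier at ωB97M-V/def2-TZVP; without the median added the miss is 2.7 kcal/mol; this step is itself among the 151 steps counted.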